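Look at what sits on the reacting atoms in this reaction: `COC(=O)[N-:5]/[N+:7](C)=[N:8]/C.N#CC[CH:4]=[CH2:3]>>COC(=O)[N:5]1[N:7](C)[N:8](C)[C@@H:4](CC#N)[CH2:3]1`. As drawn, from left to right, this step is a 1,3-dipolar cycloaddition of an azimine to an alkene. What do you have in the azimine? A chain of three nitrogens: N5, N7 and N8. The end atom N5 carries a methoxycarbonyl group and the formal negative charge. The central atom N7 carries a methyl group and the formal positive charge, and it is double-bonded to N8, the other end of the chain, which carries a methyl group of its own. And the alkene? It has a methylene end, C3, with two hydrogens. Its other carbon, C4, has one hydrogen and a cyanomethyl group, which is a methylene carbon bearing the cyano group. That cyano group takes no part in the bond changes.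

So what must happen? Two bonds form, and each joins an end of the nitrogen chain to a carbon of the alkene. N8, the nitrogen with the methyl group, bonds to C4, the carbon with the cyanomethyl group, and this new bond is N8-C4. N5, the nitrogen with the methoxycarbonyl group, bonds to the methylene end, and this new bond is N5-C3. N8-N7 drops to a single bond, and C4-C3 drops to a single bond. What do the reacting atoms form at the saddle point? A ring of five atoms, and the transition state is exo.

What is new in the product? A saturated ring of five atoms, three nitrogens in a row and two carbons, with both formal charges gone. C4 is a stereocentre as drawn.

Both barriers are electronic energies in the gas phase, counted from the complex of the two partners, on geometries from B3LYP-D3(BJ)/def2-SVP. From the separated molecules this step's barrier at B3LYP-D3(BJ)/def2-SVP reads 0.6 kcal/mol; they first bind to a complex 12.5 kcal/mol below them, and from that complex the barriers here are counted. One caution: in a basis of this size each partner borrows the other's basis functions once the two are close, which lowers the complex and the transition state by a few kcal/mol against the separated molecules (basis-set superposition). At B3LYP-D3(BJ)/def2-SVP this step's barrier is 13.1 kcal/mol, at ωB97M-V/def2-TZVP 16.8 kcal/mol: a move by +3.7 kcal/mol. That move has a median of +4.7 kcal/mol in its class (186 steps computed alike) and runs from +2.8 kcal/mol to +6.3 kcal/mol in eight of ten: this step lies inside that span. A next step of this class computed alike: its barrier at B3LYP-D3(BJ)/def2-SVP plus the class's median, give or take 1.9 kcal/mol, is what to expect at ωB97M-V/def2-TZVP: it held in eight of ten or more of these steps. This step's own sum, 17.8 kcal/mol, misses its barrier at ωB97M-V/def2-TZVP by 1.0 kcal/mol: within the allowance; without the median added the miss is 3.7 kcal/mol; this step is one of the 186 steps counted.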